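`O=[N+]([O-])c1cccc([C:1]#[N+:7][O-:4])c1.O=C[C:3](Cl)=[CH2:6]`

Start with what sits on the reacting atoms. In the nitrile oxide, C1 carries a benzene ring, and that ring has a nitro group in the meta position. C1 is joined to N7 and N7 to O4, with the positive formal charge on N7 and the negative one on O4. In the alkene, C3 carries a chlorine atom and an aldehyde group, both on the same carbon, and C6 is a plain methylene end with two hydrogens. One end of the alkene has two groups on it and the other has none.

The reaction as drawn is `O=[N+]([O-])c1cccc([C:1]#[N+:7][O-:4])c1.O=C[C:3](Cl)=[CH2:6]>>O=C[C@@:3]1(Cl)[O:4][N:7]=[C:1](c2cccc([N+](=O)[O-])c2)[CH2:6]1`. As drawn, from left to right, this step is a 1,3-dipolar cycloaddition of a nitrile oxide to an alkene.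

Setting the two sides against each other shows what has to happen. C1-C6 forms and O4-C3 forms. C6-C3 drops to a single bond. C1-N7 is drawn triple on the left and double on the right. The product has a new ring of five atoms: C1, N7, O4, C3 and C6. C3 keeps its chlorine and its aldehyde group and now also carries O4, and C6 ends up as a ring methylene between C3 and C1. The nitro group comes through unchanged as drawn.

Now for the path, from the reactant end onward. What follows is electronic energy at B3LYP-D3(BJ)/def2-SVP in the gas phase, with each barrier counted from the complex of the two partners, wherever nothing else is named. For the bonds, charges are IAO charges and bond orders are Wiberg bond orders in the IAO basis.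

Begin with the two gaps that have to close, C1 to C6 and O4 to C3. 2% into the stretch of the path in which the bonds change, the electronic energy at B3LYP-D3(BJ)/def2-SVP in the gas phase stands at 8.8 kcal/mol above the complex of the two partners; C1-C6 is 2.52 Å long (bond order 0.08), O4-C3 is 2.73 Å long (0.04).

Where does the transition state lie? The transition state comes at 28% of the stretch of the path in which the bonds change.

How high is that point? The calculation gives a barrier of 13.4 kcal/mol at B3LYP-D3(BJ)/def2-SVP in the gas phase, in electronic energy, above the complex of the two partners. Beside it stands a barrier of 15.7 kcal/mol at ωB97M-V/def2-TZVP//B3LYP-D3(BJ)/def2-SVP in the gas phase, in electronic energy, above the complex of the two partners.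

How far have the forming bonds C1-C6 and O4-C3 come at that point? Early or late is judged here by the bond orders: on average the two forming bonds have come 24% of their way at the transition state (early under 40%, late over 60%), which makes it early; the place on the way, in per cent of the stretch, is a second measure.

Which of the two has come further? C1-C6 is further along than O4-C3 at the transition state.

Do these two bonds change together or one after the other? Along the path C1-C6 changes before O4-C3. The path has a single stage.

Where does each of them pass the middle of its change? C1-C6 reaches half of its change at 37% of the stretch of the path in which the bonds change, and O4-C3 reaches half of its change at 67% of that stretch.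

Look once more at the lengths of C1-C6 and O4-C3, now on the product side of the barrier. 97% into the stretch of the path in which the bonds change, the electronic energy at B3LYP-D3(BJ)/def2-SVP in the gas phase stands at 29.7 kcal/mol below the complex of the two partners; C1-C6 is 1.52 Å long (bond order 0.98), O4-C3 is 1.56 Å long (0.85).

The path goes on beyond the point at 97% of that stretch: the energy there is still 6.3 kcal/mol above the minimum at the product end of the path. The step as a whole carries a -36.0 kcal/mol reaction energy at B3LYP-D3(BJ)/def2-SVP in the gas phase, in electronic energy, between the minima at the two ends of the path. This step's reaction energy is better taken from ωB97M-V/def2-TZVP, which on the same geometries gives -46.6 kcal/mol.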